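Which bonds, by their labels, have to be made and broken in `C/[C:5](=[N:6]/[NH:2]O)[CH2:7]C>>C[CH3:7].C[C-:5]=[N+:6]=[N:2]O`? A carbon-hydrogen bond forms, a carbon-carbon bond breaks, a hydrogen-nitrogen bond breaks and a nitrogen-nitrogen single bond becomes a double bond: this step and the other members of its class, steps that start from one molecule, taken from a public data set and computed anew, share this pattern of bonds. In the steps of one class the same bonds change and the same ones share an atom; the members have at most 10 non-hydrogen atoms.

What are you looking at? The reactant is one open-chain molecule of seven non-hydrogen atoms. C5 carries a methyl group, the methylene carbon C7 of an ethyl group, and a double bond to N6. N6 is bonded to N2, and N2 carries a hydroxyl group and the hydrogen H2. You can read the reacting atoms along one chain: C7, C5, N6, N2, with H2 on N2. What happens at these atoms? N2-H2 breaks, C7-C5 breaks and C7-H2 forms: H2 ends up on C7, and C7 leaves C5 with its methyl group as ethane, `CC`. The other product is `C[C-:5]=[N+:6]=[N:2]O`: N2-N6 rises to a double bond, N2 now bears the hydroxyl group alone, N6 has a formal positive charge and double bonds to both neighbours, and C5 has a formal negative charge and the methyl group as its one substituent.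

Barriers from the minimum at the reactant end of the path, in electronic energy, in the gas phase, on geometries optimised at B3LYP-D3(BJ)/def2-SVP. The barrier of this step: 79.1 kcal/mol at B3LYP-D3(BJ)/def2-SVP; 85.7 kcal/mol at ωB97M-V/def2-TZVP; the move, +6.6 kcal/mol. Eight of ten of the 57 steps of its class computed alike show a move between +5.9 kcal/mol and +8.8 kcal/mol, with a median of +7.3 kcal/mol: this step lies inside that span. For a next step computed alike expect the barrier at ωB97M-V/def2-TZVP within 1.5 kcal/mol of its barrier at B3LYP-D3(BJ)/def2-SVP plus the class's median: in the class itself that held for eight of ten or more of the steps. Left as it stands, this step's 79.1 kcal/mol at B3LYP-D3(BJ)/def2-SVP lies 6.6 kcal/mol from its barrier at ωB97M-V/def2-TZVP; with the median added the sum reads 86.4 kcal/mol and misses by 0.7 kcal/mol: within the allowance. The 57 steps counted include this step.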